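Student: How high is the barrier when the aminoazirine and propene join in this step, and what does the transition state look like?

Tutor: Let us begin where somebody begins who has only the drawings. The forecaster pictured a single cyclic transfer through six atoms, and it reasoned that all the bond changes would be under way in the same transition state. The forecaster reasoned that opening the small ring to a stable cumulene should release much energy, and that this should pull the barrier under that of an ordinary reaction of this type. The forecaster thought that the plain alkene would make the new carbon-carbon bond costly. It reasoned that the lone pair on the amino nitrogen would help the cumulene along as the ring opens. For the geometry, the ring bond was expected to be stretched clearly beyond a normal single bond, though it should still be some way from severed. The bond from nitrogen to hydrogen was expected to be stretched only moderately, since the forecaster thought that the hydrogen would trail the heavy atoms. The forecaster judged that a large release of energy set against the cost of the climb should leave the transition state in a central position.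

Now the structures themselves. The whole step is `C[NH:6][C:8]1=N[CH:2]1C.C[CH:4]=[CH2:1]>>C[CH:4]([CH3:1])[CH:2](C)N=[C:8]=[N:6]C`. To have names, partner A is `C[NH:6][C:8]1=N[CH:2]1C`, which bears C2, H6, N6 and C8, and partner B is `[CH2:1]=[CH:4]C`, which bears C1 and C4. Read the drawing atom by atom. H6 sits on the amino nitrogen N6, and N6 is attached to the ring carbon C8. C8 and C2 are neighbours in a ring of three atoms, closed by the unlabelled nitrogen. In the product `C[N:6]=[C:8]=N[CH:2](C)[CH:4](C)[CH3:1]` the hydrogen has moved: N6-H6 breaks and C1-H6 forms. On the carbon side, C2-C4 forms and C2-C8 breaks, so the small ring is gone. C8 then stands between two nitrogens with a double bond to each, and the C1-C4 double bond drops to a single bond.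

With that in hand we can turn to the saddle point, where the reacting atoms form a ring of six atoms. As for the course of the reaction, the path runs in one stage. Take the hydrogen's old bond. It starts with N6-H6 measuring 1.02 Å at the reactant end of the path, and the optimised saddle point has N6-H6 measuring 1.56 Å at the transition state. The forecast of 1.30 Å for N6-H6 was 0.26 Å too short. On the receiving side the hydrogen shows C1-H6 measuring 1.20 Å.

Next the ring bond. The calculation finds C2-C8 measuring 1.44 Å at the reactant end of the path, and further on C2-C8 measuring 1.59 Å at the transition state. On this distance, the forecast of 2.05 Å for C2-C8 was 0.46 Å too long. The new carbon-carbon contact shows C2-C4 measuring 2.37 Å.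

Lengths alone do not tell how far a bond has come, so we look at bond orders. A word on definitions: bond orders are Wiberg bond orders in the IAO basis and charges are IAO charges, at B3LYP-D3(BJ)/def2-SVP. For the hydrogen, N6-H6 has made 72% of its change in bond order at the transition state, and C1-H6 has made 67% of its change in bond order. For the carbon skeleton, C2-C8 has made 29% of its change in bond order, and C2-C4 has made 29% of its change in bond order. In sequence, along the path C2-C8 lags behind N6-H6, and along the path C2-C4 lags behind C1-H6. The forecaster's guess that the hydrogen would trail the heavy atoms did not hold. Over the set, the four forming and breaking bonds have made 50% of their change in bond order on average at the transition state. Regarding the place of the saddle point, the blind forecast that the transition state would be central holds: this is a central transition state.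

That leaves your question about the height. The convention comes before any energy: what follows is electronic energy at ωB97M-V/def2-TZVP on geometries from B3LYP-D3(BJ)/def2-SVP in the gas phase wherever nothing else is named, with each barrier counted from the complex of the two partners. The end of the path lies at a -38.2 kcal/mol reaction energy in electronic energy between the minima at the two ends of the path at ωB97M-V/def2-TZVP//B3LYP-D3(BJ)/def2-SVP in the gas phase. For the climb, with the saddle point and the minima on both sides kept as optimised at B3LYP-D3(BJ)/def2-SVP, the barrier in electronic energy above the complex of the two partners in the gas phase comes to 50.8 kcal/mol at B3LYP-D3(BJ)/def2-SVP, 57.7 kcal/mol at M06-2X/def2-TZVP and 58.7 kcal/mol at ωB97M-V/def2-TZVP. The blind forecast of 29.0 kcal/mol for the barrier in electronic energy above the complex of the two partners at ωB97M-V/def2-TZVP//B3LYP-D3(BJ)/def2-SVP in the gas phase was 29.7 kcal/mol too low.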